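`Cl[C:9]#[N+:5][N-:2]c1ccccc1.C[C:8]#[C:1]c1ccoc1`

The bonds that have to be made are C9-C1 and N2-C8, and the reaction that calls for them is `Cl[C:9]#[N+:5][N-:2]c1ccccc1.C[C:8]#[C:1]c1ccoc1>>C[c:8]1[n:2](-c2ccccc2)[n:5][c:9](Cl)[c:1]1-c1ccoc1`. As drawn, from left to right, this step is a 1,3-dipolar cycloaddition of a nitrile imine to an alkyne. One reactant, `Cl[C:9]#[N+:5][N-:2]c1ccccc1`, is an open chain of three reacting atoms. C9 carries a chlorine and is triple-bonded to N5; N5 bears the formal positive charge and is bonded to N2; N2 bears the formal negative charge and carries a phenyl group. The other reactant, `C[C:8]#[C:1]c1ccoc1`, is an alkyne with a different group at each end. C8 carries a methyl group. C1 carries a furan ring, attached through a ring carbon that has one carbon between it and the ring oxygen. The product, `C[c:8]1[c:1](-c2ccoc2)[c:9](Cl)[n:5][n:2]1-c1ccccc1`, is a pyrazole, whose ring has five atoms, two of them nitrogen. Going round that ring, N2 is bonded to N5, N5 to C9, C9 to C1, C1 to C8, and C8 back to N2. The new bond C9-C1 joins the chlorine-bearing carbon to the furan-bearing carbon. The new bond N2-C8 joins the phenyl-bearing nitrogen to the methyl-bearing carbon. C9-N5 and C1-C8 are triple bonds on the left and ring bonds on the right. No pair of atoms bonded on the left is separated on the right. The formal charges on N5 and N2 are absent from the product as drawn. The comparison is of electronic energies in the gas phase; only the level of the energy changes: the geometries are those of B3LYP-D3(BJ)/def2-SVP; a reaction energy is the difference between the separate, relaxed molecules of the two sides. The reaction energy of this step is -109.9 kcal/mol at B3LYP-D3(BJ)/def2-SVP, -101.7 kcal/mol at B3LYP-D3(BJ)/def2-TZVP, a shift of +8.2 kcal/mol. Over 384 counted steps of this class, the same change of level shifts the reaction energy by +8.7 kcal/mol in the median, by +7.9 kcal/mol to +10.2 kcal/mol in eight of ten; this step, one of those counted, lies inside that span. With a further step of this class in hand, its reaction energy at B3LYP-D3(BJ)/def2-SVP plus 8.7 kcal/mol stands for the one at B3LYP-D3(BJ)/def2-TZVP; the margin is 1.5 kcal/mol, that span's farthest reach from its median; that margin is on the change of level alone. For this step the rule yields -109.9 kcal/mol plus 8.7 kcal/mol, that is -101.2 kcal/mol, where B3LYP-D3(BJ)/def2-TZVP gives -101.7 kcal/mol; 0.5 kcal/mol apart, inside the margin. On the same geometries the more reliable ωB97M-V/def2-TZVP gives this step a reaction energy of -114.4 kcal/mol.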